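In `c1ccc(CC[C:4]#[CH:3])cc1.C[S:5][OH:6]>>C[S@:5]([C:4](CCc1ccccc1)=[CH2:3])=[O:6]`, C3-H6 and C4-S5 have to be made and O6-H6 has to be broken. The step drawn here, read from left to right, is a syn addition of a sulfenic acid to an alkyne over five centres, giving the vinyl sulfoxide.

What are the two molecules on the left? The alkyne `c1ccc(CC[C:4]#[CH:3])cc1` ends in C3, which carries one hydrogen. C4, the inner carbon of the triple bond, carries a two-carbon chain that ends in a phenyl ring. The sulfenic acid `C[S:5][OH:6]` has a methyl group on S5, and S5 is joined to O6, which carries H6.

Where does each reacting atom find its new partner? H6 leaves O6 and passes to C3. S5 binds C4, the carbon that bears the chain.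

What stands on the right? The vinyl sulfoxide `C[S@:5]([C:4](CCc1ccccc1)=[CH2:3])=[O:6]` is one molecule made from both partners. C3-C4, a triple bond on the left, is a double bond here. C3 is a methylene end with two hydrogens, and H6 is one of them. S5 carries the methyl group, C4 and O6. O6, singly bonded to S5 on the left, is drawn doubly bonded to S5 on the right and bears no hydrogen. The drawing gives S5 a defined configuration.

One set of geometries, optimised at B3LYP-D3(BJ)/def2-SVP, serves both levels; all energies are electronic energies in the gas phase; each reaction energy is taken between the separate, relaxed molecules of the two sides. This step's reaction energy is -27.9 kcal/mol at M06-2X/def2-TZVP and -30.9 kcal/mol at ωB97M-V/def2-TZVP; the shift is -3.0 kcal/mol. Among the 289 steps counted for this class, the median shift is -2.9 kcal/mol, with eight of ten between -3.4 kcal/mol and -2.6 kcal/mol; among those counted, this step lies inside that span. Given a further step of the class, its reaction energy at M06-2X/def2-TZVP less 2.9 kcal/mol stands for the one at ωB97M-V/def2-TZVP; 0.5 kcal/mol is the margin (how far that span reaches from its median); it is the shift's spread that the margin measures: how near either level comes to the true value is another matter. Worked on this step, -27.9 kcal/mol less 2.9 kcal/mol makes -30.8 kcal/mol; at ωB97M-V/def2-TZVP the calculation gives -30.9 kcal/mol; the two values lie 0.1 kcal/mol apart, inside the margin.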